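Student: how high is the barrier when propane adds a carbon-hydrogen bond across the carbonyl group of formamide, and what does the saddle point look like?

Let me take you there by way of a forecast that was made from the structures alone. The forecaster thought first of a tight ring made of the four reacting atoms, with the hydrogen bridging carbon and oxygen at a sharp bend. It reasoned that a hydrogen shift squeezed into such a ring and coupled to the making of a carbon-carbon bond would demand a very large barrier. The forecaster argued that the carbon-hydrogen bond of the alkane would be strong and unpolarised. It thought that the amino group would feed its lone pair into the carbonyl carbon and would thereby push the barrier up. The two methyl groups were expected to help slightly by weakening the bond to hydrogen. For the geometry, the forecaster pictured the carbon-hydrogen bond as substantially stretched and expected the hydrogen to sit fairly close to oxygen. It reasoned that the ring would force the bonds to reorganise a great deal before the new ones gained strength, so it expected a late transition state.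

Now look at the structures yourself. The reactants are `C[CH2:6]C` and `N[CH:9]=[O:3]`, and the product is `C[CH:6](C)[C@H:9](N)[OH:3]`. C6 is the middle carbon of propane and carries H6. C9 is the carbonyl carbon, bonded to the amino group and doubly bonded to O3. Between reactants and product, C6-H6 breaks, C6-C9 forms and H6-O3 forms, while C9-O3 drops to a single bond. At the transition state the reacting atoms form a ring of four atoms.

The energies are electronic energies at B3LYP-D3/TZVP in the gas phase, each side as the set optimised it, each molecule on its own: the energies and the saddle point come from the RGD1 data set, which assigned the saddle point to this reaction with a trained classifier and reports no path followed from it at a DFT level. Ours are the bond orders (Wiberg, IAO basis) and the IAO charges, at B3LYP-D3(BJ)/def2-SVP on the set's geometries.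

Begin with the bond that must go. The optimised saddle point has C6-H6 at 1.51 Å at the transition state. On that stretch, the forecast of 1.45 Å for C6-H6 came out 0.06 Å too short, which counts as a hit. The hydrogen's new partner is oxygen, and the same structure shows H6-O3 at 1.20 Å. The forecast of 1.25 Å for H6-O3 came out 0.05 Å too long, which counts as a hit. The remaining side of the ring is the carbon-carbon contact, and here we find C6-C9 at 2.20 Å.

Lengths tell you where the atoms sit; bond orders tell you what share of each change has been made. For the breaking bond, C6-H6 has made 72% of its change in bond order. For the two forming bonds, H6-O3 has made 47% of its change in bond order, and C6-C9 has made 34% of its change in bond order. The carbonyl bond shows a bond order of 1.14 for C9-O3. Setting the breaking bond against each forming one: C6-H6 is further along than H6-O3 at the transition state, and at the transition state, C6-C9 is less advanced than C6-H6. The analysis of these shares also yields a synchronicity of 0.80 at the transition state. Averaging over the ring, the three forming and breaking bonds have made 51% of their change in bond order on average at the transition state. As to where that places the saddle point, the blind forecast that the transition state would be late does not hold: the transition state is central.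

Now the energies you asked about. The two sides are separated by a reaction energy of 5.3 kcal/mol. For the way back, the calculation gives a reverse barrier of 76.4 kcal/mol above the product. In the forward direction the climb comes out as an 81.7 kcal/mol barrier above the separate reactants. Against this number, the blind forecast of 68.0 kcal/mol for the barrier came out 13.7 kcal/mol too low.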